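The reactant end of the path holds two molecules, the azide `Clc1ccc([N:1]=[N+:5]=[N-:9])cc1` and the alkyne `FC(F)(F)[C:8]#[C:7]C(F)(F)F`. The azide is a chain of three nitrogen atoms: N1 carries the chlorophenyl ring and is bonded to N5, and N5 is bonded to N9. In that ring, chlorine stands opposite the carbon that bears N1. As drawn, N5 bears a formal positive charge and N9 a formal negative charge. The alkyne has a triple bond between C8 and C7, and each of these two carbon atoms carries a trifluoromethyl group. The chain of the azide thus has two different ends, N1 with the ring and N9 with none, whereas the two ends of the alkyne are alike as drawn. The whole step reads `Clc1ccc([N:1]=[N+:5]=[N-:9])cc1.FC(F)(F)[C:8]#[C:7]C(F)(F)F>>FC(F)(F)[c:8]1[n:1](-c2ccc(Cl)cc2)[n:5][n:9][c:7]1C(F)(F)F`. The step drawn here, read from left to right, is a 1,3-dipolar cycloaddition of an azide to an alkyne. The drawing pairs the ends of the two chains: N1-C8 forms at one end and N9-C7 forms at the other. C7 is joined to C8, N9 to N5 and N5 to N1, so the two new bonds close a ring. N5 takes no new bond. In the product `FC(F)(F)[c:7]1[n:9][n:5][n:1](-c2ccc(Cl)cc2)[c:8]1C(F)(F)F`, the chlorophenyl ring stands on N1, one trifluoromethyl group on C8 and the other on C7. The ring of that product, counted as drawn, has five members.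

Two quantities are needed to follow this change, an energy and a measure of each new bond. Here the level is B3LYP-D3(BJ)/def2-SVP in the gas phase, energies are told in electronic energy and a barrier is measured from the complex of the two partners, save where something else is named. By bond order is meant the Wiberg bond order in the IAO basis, by charge the IAO charge. Along the path the bonds change in one stage. The atoms to watch on the climb are N1, C8, N9 and C7. 26% into the stretch of the path in which the bonds change, the electronic energy at B3LYP-D3(BJ)/def2-SVP in the gas phase stands at 13.9 kcal/mol above the complex of the two partners; N1-C8 is 2.26 Å long (bond order 0.20), N9-C7 is 2.24 Å long (0.21). Where does the transition state lie? 33% of the stretch of the path in which the bonds change lies before the transition state. How high does it stand? The calculation assigns this saddle point a 14.4 kcal/mol barrier above the complex of the two partners, in electronic energy at B3LYP-D3(BJ)/def2-SVP in the gas phase. The same saddle point carries a 17.9 kcal/mol barrier above the complex of the two partners, in electronic energy at ωB97M-V/def2-TZVP//B3LYP-D3(BJ)/def2-SVP in the gas phase. How far have the bond changes come there? Judged by how far the bond changes have come at the transition state, 21% on average (under 40% early, over 60% late), the transition state is early; the per cent of the stretch says where it lies on the way, which is another measure.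

Beyond the transition state, N1-C8 and N9-C7 are still the bonds to watch. 97% into the stretch of the path in which the bonds change, the electronic energy at B3LYP-D3(BJ)/def2-SVP in the gas phase stands at 43.1 kcal/mol below the complex of the two partners; N1-C8 is 1.47 Å long (bond order 1.16), N9-C7 is 1.39 Å long (1.27). The point at 97% of that stretch is not the path's end: its energy stands 26.6 kcal/mol above the minimum at the product end of the path. The calculation gives a reaction energy that comes to -69.7 kcal/mol between the minima at the two ends of the path, in electronic energy at B3LYP-D3(BJ)/def2-SVP in the gas phase.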